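Two molecules go in and one comes out: `Cl[C:5]1=[CH:8]CC[CH:9]=[CH:2]1.CCOC(=O)[C:3]#[C:4]C(F)(F)F>>CCOC(=O)[C:3]1=[C:4](C(F)(F)F)[C@H:8]2CC[C@@H:9]1[CH:2]=[C:5]2Cl`.

The forecaster thought first of the alkyne. Both of its carbons should be strongly short of electrons, and that should bring the barrier down. The forecaster also reasoned that the locked ring of the cyclic diene would help. Against this, the forecaster judged that alkynes would generally need somewhat higher barriers than alkenes. The forecaster also judged that the chlorine would activate the diene only weakly. The forecaster weighed these points and guessed one figure for the barrier.

Now I read the labels. C3 carries the ester group. C4 carries the trifluoromethyl group. The forecaster reasoned that the ester group would polarise the alkyne and make C4 the more electrophilic carbon. C5 carries the chlorine. C8 is bonded to C5. The forecaster inferred that donation from the chlorine would put the most electron density on C8. The forecaster concluded that C8-C4 would join the more nucleophilic end to the more electrophilic end. That bond should be the shorter one at the transition state. C9-C3 was expected to be longer, and the forecaster guessed a length for each. The forecaster also reasoned that forming two bonds from a pi system would release a great deal of energy. The transition state should therefore be early.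

I commit to what the drawing fixes. C8-C4 and C9-C3 form. C5-C2 rises to a double bond. C8-C5 and C2-C9 drop to a single bond, and C4-C3 drops from a triple to a double bond.

The step drawn here, read from left to right, is a Diels-Alder reaction with an alkyne as the dienophile.

Turning an acyl group about its bond to the alkyne carbon can give more than one saddle point, and only one of them is given here, so its barrier is not shown to be the lowest; in a check of twelve reactions of ester and ketone alkynes (b3lyp-d3bj with def2-svp, three starts each, one group turned) two or three were found, the next about as high as the lowest on ten.

I name the players. Partner A is `Cl[C:5]1=[CH:8]CC[CH:9]=[CH:2]1`, which bears C2, C5, C8 and C9, and partner B is `CCOC(=O)[C:3]#[C:4]C(F)(F)F`, which bears C3 and C4.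

How many stages are there? The path has a single stage.

So I go to the one saddle point and take the forming bonds one at a time. The optimised structure has C8-C4 at 2.11 Å at the transition state. The forecast of 2.15 Å for C8-C4 turned out 0.04 Å too long, which counts as a hit.

Now the other end. There I find C9-C3 at 2.59 Å. The forecast of 2.35 Å for C9-C3 turned out 0.24 Å too short.

I need a scale for these distances. The finished bonds have C8-C4 at 1.52 Å at the product end of the path and C9-C3 at 1.52 Å.

Lengths alone are not enough, so I need a second yardstick. Bond orders are Wiberg bond orders in the IAO basis and charges are IAO charges, at B3LYP-D3(BJ)/def2-SVP. The new bonds show a C8-C4 bond order of 0.36 at the transition state and a C9-C3 bond order of 0.16. The ring bonds of partner A show a C5-C2 bond order of 1.27, a C8-C5 bond order of 1.43 and a C2-C9 bond order of 1.61. The alkyne bond shows a C4-C3 bond order of 2.38.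

How far along is each new bond? C8-C4 stands at 36% of its change in bond order, and C9-C3 stands at 17% of its change in bond order. On average the two forming bonds stand at 26% of their change in bond order. The blind forecast that the transition state would be early holds: the transition state is early.

I turn to the energies. Here the level is ωB97M-V/def2-TZVP//B3LYP-D3(BJ)/def2-SVP in the gas phase, energies are told in electronic energy and a barrier is measured from the separated molecules, save where something else is named.

I start with the orbitals. I set the HOMO of partner A at -6.0 eV at B3LYP-D3(BJ)/def2-SVP beside the LUMO of partner B at -2.1 eV at B3LYP-D3(BJ)/def2-SVP. The gap from the HOMO of partner A to the LUMO of partner B at B3LYP-D3(BJ)/def2-SVP, 4.0 eV, is smaller than the gap from the HOMO of partner B to the LUMO of partner A at B3LYP-D3(BJ)/def2-SVP, 7.2 eV. Next I follow the charge. Partner A has given up 0.23 e of charge at the transition state, and partner B has taken up 0.23 e of charge at the transition state.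

Then I price the change of shape. One partner costs 14.5 kcal/mol of electronic energy to distort partner A into its transition-state shape at B3LYP-D3(BJ)/def2-SVP in the gas phase. The other costs 11.6 kcal/mol of electronic energy to distort partner B into its transition-state shape at B3LYP-D3(BJ)/def2-SVP in the gas phase. Against that stands an electronic interaction energy of -21.8 kcal/mol between the two distorted partners at the transition state at B3LYP-D3(BJ)/def2-SVP in the gas phase.

The whole step carries a reaction energy that comes to -63.0 kcal/mol between the separate, relaxed molecules of the two sides, in electronic energy at ωB97M-V/def2-TZVP//B3LYP-D3(BJ)/def2-SVP in the gas phase.

One question remains: how high is the climb? The geometry's own functional gives a barrier that comes to 4.4 kcal/mol above the separated molecules, in electronic energy at B3LYP-D3(BJ)/def2-SVP in the gas phase. The final figure is a barrier that comes to 12.1 kcal/mol above the separated molecules, in electronic energy at ωB97M-V/def2-TZVP//B3LYP-D3(BJ)/def2-SVP in the gas phase. The blind forecast of 19.0 kcal/mol for the barrier in electronic energy above the separated molecules at ωB97M-V/def2-TZVP//B3LYP-D3(BJ)/def2-SVP in the gas phase turned out 6.9 kcal/mol too high.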